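`C[CH:6](N)[CH2:1][C:9](N)=O`

Let us draw the ring in which the bonds change: C6, H6, C9 and C1, four atoms, closed at the saddle point by the hydrogen as it passes across. We start from `CC(N)CC(N)=O`, and with labels it is `C[CH:6](N)[CH2:1][C:9](N)=O`. C6 carries a methyl group, an amino group and H6. C1 is the methylene carbon next to it, and C9 is the carbonyl carbon of the amide group, bonded to C1.

Now we read off what has to happen. C6-H6 breaks. C9-H6 forms. C1-C9 breaks, so the chain comes apart into two molecules. C6-C1 rises to a double bond. What leaves the ring is `[CH2:1]=[C:6](C)N` on one side and `NC=O` on the other, with H6 now sitting on the carbonyl carbon. The whole step, written out, is `C[CH:6](N)[CH2:1][C:9](N)=O>>C[C:6](N)=[CH2:1].N[CH:9]=O`.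

So we have one hydrogen handed over between two carbons that are separated by C1, and one carbon-carbon bond given up in the same step. The questions we put on the board are these. How high is the barrier of this step? How much does that number depend on the level at which the energy is evaluated? What does the dispersion term contribute?

We write the convention on the board: the level is B3LYP-D3(BJ)/def2-SVP in the gas phase and the energies are given in electronic energy, unless something else is named; a barrier is counted from the minimum at the reactant end of the path. The saddle point and the minima on both sides were optimised there, and every other level is a single point on those structures.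

For the climb itself, keeping the structures of the saddle point and of the minima on both sides as B3LYP-D3(BJ)/def2-SVP gave them, the barrier in electronic energy above the minimum at the reactant end of the path in the gas phase is 74.0 kcal/mol at B3LYP-D3(BJ)/def2-SVP, 74.6 kcal/mol at B3LYP/def2-SVP, 78.8 kcal/mol at M06-2X/def2-TZVP and 77.5 kcal/mol at ωB97M-V/def2-TZVP.

The reaction energies get their own corner of the board. At the geometry's own level we write a reaction energy in electronic energy between the minima at the two ends of the path at B3LYP-D3(BJ)/def2-SVP in the gas phase that comes to 18.2 kcal/mol. With the dispersion term left off we have a reaction energy in electronic energy between the minima at the two ends of the path at B3LYP/def2-SVP//B3LYP-D3(BJ)/def2-SVP in the gas phase that comes to 16.8 kcal/mol. Next in the column stands a reaction energy in electronic energy between the minima at the two ends of the path at M06-2X/def2-TZVP//B3LYP-D3(BJ)/def2-SVP in the gas phase that comes to 19.4 kcal/mol. The remaining entry is a reaction energy in electronic energy between the minima at the two ends of the path at ωB97M-V/def2-TZVP//B3LYP-D3(BJ)/def2-SVP in the gas phase that comes to 20.1 kcal/mol.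

Now the shifts of the barrier against the geometry's own level, in the same order of levels. On the dispersion term, at B3LYP-D3(BJ)/def2-SVP, in electronic energy, the D3(BJ) dispersion term moves the barrier, counted from the minimum at the reactant end of the path, by 0.5 kcal/mol, which counts as about the same. Then, going from B3LYP-D3(BJ)/def2-SVP to M06-2X/def2-TZVP//B3LYP-D3(BJ)/def2-SVP, in electronic energy in the gas phase, raises the barrier, counted from the minimum at the reactant end of the path, by 4.8 kcal/mol. And for the remaining level, going from B3LYP-D3(BJ)/def2-SVP to ωB97M-V/def2-TZVP//B3LYP-D3(BJ)/def2-SVP, in electronic energy in the gas phase, raises the barrier, counted from the minimum at the reactant end of the path, by 3.5 kcal/mol.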